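`COc1ccccc1[S@:3](=O)[O:5][CH2:1][C:2](C)=[CH2:4]`

The step has to make C4-S3 and break C1-O5: `COc1ccccc1[S@:3](=O)[O:5][CH2:1][C:2](C)=[CH2:4]>>COc1ccccc1[S:3](=O)([CH2:4][C:2](C)=[CH2:1])=[O:5]`. As drawn, from left to right, this step is a [2,3] rearrangement of an allyl sulfinate to an allyl sulfone.

On the left stands an ester of a sulfinic acid. Its sulfur, S3, carries three groups as drawn: a benzene ring with a methoxy group on the carbon next to the one bonded to sulfur, an unlabelled oxygen joined by a double bond, and O5 joined by a single bond. S3 is drawn with a stereo mark in this molecule. O5 links S3 to C1, a methylene carbon. C1 is bonded to C2, which bears a methyl group and is joined by a double bond to C4, a methylene end.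

On the right stands a sulfone. Its sulfur, S3, carries the aryl ring, two oxygens joined by double bonds and the carbon C4, and it has no stereo mark. O5 has lost its link to carbon and is one of those two doubly bonded oxygens. O5-S3 rises to a double bond. The new bond C4-S3 puts sulfur on the carbon that was the alkene end of the reactant. C4-C2 drops to a single bond, and C2-C1 rises to a double bond. In the product C1 is the methylene end of that double bond. At the transition state the reacting atoms C1, C2, C4, S3 and O5 form a ring of five atoms.

By reaction energy is meant the difference between the reactant and the product, each at its lowest located minimum; both levels are run on one set of geometries, from B3LYP-D3(BJ)/def2-SVP; the comparison is of electronic energies in the gas phase. This step's reaction energy reads 3.4 kcal/mol at B3LYP-D3(BJ)/def2-SVP and -9.9 kcal/mol at ωB97M-V/def2-TZVP; that is a shift of -13.3 kcal/mol; the two levels give the reaction energy opposite signs. Among the 98 steps counted for this class, the median shift is -14.6 kcal/mol and eight of ten fall between -15.4 kcal/mol and -13.5 kcal/mol; this step, not one of those counted, lies over that span. Given a further step of the class, its reaction energy at B3LYP-D3(BJ)/def2-SVP less 14.6 kcal/mol stands for the one at ωB97M-V/def2-TZVP, usually to within 1.1 kcal/mol, that span's farthest reach from its median; such a margin covers the move from one level to the other and says nothing of the error left at the second. Applied to this step, the rule turns 3.4 kcal/mol into -11.2 kcal/mol (less 14.6 kcal/mol); the calculation at ωB97M-V/def2-TZVP has -9.9 kcal/mol, a gap of 1.3 kcal/mol, outside the margin; taken over unchanged, the value at B3LYP-D3(BJ)/def2-SVP would lie 13.3 kcal/mol from the one at ωB97M-V/def2-TZVP.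

How often such an estimate holds was counted on some computed cases of the class; for further cases it may hold less often.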